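Which bonds have to be made and broken across `C[C:9]#[N+:8][CH-:1]/[C:2](C)=[C:7](/C1CCC1)[CH3:10]>>C/[CH:9]=[N:8]/[CH:1]=[C:2](/C)[C:7](C1CCC1)=[CH2:10]`, and what stands on each side of the arrow?

As drawn, from left to right, this step is a [1,6] shift of hydrogen from a methyl group, cis to the dipole on the far carbon of the vinyl group, to the nitrile carbon of a C-vinyl nitrile ylide, giving a 2-azatriene.

One bond has to be made and one has to be broken: H10-C9 forms and H10-C10 breaks, as H10 passes from C10 to C9. These two carbons are the ends of a chain of six heavy atoms, which runs C9, N8, C1, C2, C7, C10. In the reactant, C9 bears a methyl group and is triply bonded to N8, which carries the formal positive charge. C1 carries the formal negative charge and one hydrogen, and it is joined to C2. C2 bears a second methyl group and is doubly bonded to C7. C7 carries a cyclobutyl group, a ring of four carbons, and also C10, a methyl carbon with H10 as one of its three hydrogens. The product is a neutral molecule, with formal charges on neither N8 nor C1. Its C9 bears the former H10 and a methyl group, and it is doubly bonded to N8. C2-C1 rises to a double bond, C7-C2 drops to a single bond, and C10-C7 rises to a double bond. C10 is left with two hydrogens, as a terminal methylene group on C7.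

The comparison is of electronic energies in the gas phase; each reaction energy is taken between the reactant and the product, each at its lowest located minimum; the two levels differ in how the energy is computed, not in the structures: the geometries are those of B3LYP-D3(BJ)/def2-SVP.

This step's reaction energy reads -24.0 kcal/mol at B3LYP-D3(BJ)/def2-SVP and -28.5 kcal/mol at ωB97M-V/def2-TZVP; that is a shift of -4.5 kcal/mol.

For this class (166 counted steps), the shift has its median at -4.0 kcal/mol; -5.5 kcal/mol to -2.6 kcal/mol holds eight of ten; not among those counted, this step lies inside that span.

For a further step in this class, the class's rule gives that step's reaction energy at ωB97M-V/def2-TZVP as the one at B3LYP-D3(BJ)/def2-SVP less 4.0 kcal/mol, give or take 1.5 kcal/mol (how far that span reaches from its median); what the margin covers is the shift's spread among the counted steps, not the error of either level.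

On this step: -24.0 kcal/mol less 4.0 kcal/mol gives -28.0 kcal/mol; the value computed at ωB97M-V/def2-TZVP is -28.5 kcal/mol, 0.5 kcal/mol away, inside the margin; taken over unchanged, the value at B3LYP-D3(BJ)/def2-SVP would lie 4.5 kcal/mol from the one at ωB97M-V/def2-TZVP.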